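I start with the drawing. The formyl member is `C[C:3]1=[C:8](C=O)[CH2:4][S:9](=O)(=O)[CH2:7]1` and the fluoro member is `C[C:3]1=[C:8](F)[CH2:4][S:9](=O)(=O)[CH2:7]1`. I see a ring of five atoms, with sulfur as one of them. S9 carries two oxygens. A methyl group sits on C3, and C3 is joined to C7. The varied group sits on C8, and C8 is joined to C4. The two reactants differ in that one group and in nothing else. So the change stands next to C4, an atom that loses its bond to sulfur.

Which bonds have to change? I write the formyl step as drawn: `C[C:3]1=[C:8](C=O)[CH2:4][S:9](=O)(=O)[CH2:7]1>>C[C:3]([C:8](C=O)=[CH2:4])=[CH2:7].O=[S:9]=O`. C4-S9 breaks. C7-S9 breaks. C4-C8 rises to a double bond, C3-C7 rises to a double bond, and C8-C3 drops to a single bond. S9 leaves with its two oxygens as sulfur dioxide. The fluoro step is drawn the same way.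

Before any number, I ask what a forecaster expected from the structures alone. The forecaster reasoned that a formyl group on C8 would take part in the pi system spreading over the carbons at the transition state. To the forecaster, a fluorine on C8 would do little to help that delocalization. The forecaster expected the formyl member to reach its transition state more easily, and it guessed a figure for the gap.

Unless something else is named, an energy here is an electronic energy at ωB97M-V/def2-TZVP on geometries from B3LYP-D3(BJ)/def2-SVP in the gas phase, and a barrier is counted from the reactant at its lowest located minimum. The blind forecast that the formyl member would have the lower barrier does not hold: the barrier in electronic energy above the reactant at its lowest located minimum at ωB97M-V/def2-TZVP//B3LYP-D3(BJ)/def2-SVP in the gas phase for the formyl member, 35.7 kcal/mol, is higher than that for the fluoro member, 33.9 kcal/mol. On the size of the gap, the blind forecast of 2.0 kcal/mol for the gap by which the formyl member would lie below the other, both barriers taken in electronic energy above the reactant at its lowest located minimum at ωB97M-V/def2-TZVP//B3LYP-D3(BJ)/def2-SVP in the gas phase, came out 3.8 kcal/mol too large. I fix the difference for the two members side by side: the barrier in electronic energy above the reactant at its lowest located minimum at ωB97M-V/def2-TZVP//B3LYP-D3(BJ)/def2-SVP in the gas phase of the formyl member lies 1.8 kcal/mol above that of the fluoro member.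

Now I go to the two saddle points and read them bond by bond. The group stands next to C4, and I take C4-S9 now. C4-S9 at the transition state of the fluoro member, 2.22 Å, is shorter than that bond at the transition state of the formyl member, 2.32 Å. The other bond to ask about is C7-S9. C7-S9 at the transition state of the fluoro member, 2.35 Å, and that bond at the transition state of the formyl member, 2.34 Å, are about the same. I set the two bonds against each other inside each member. C4-S9 at the transition state of the fluoro member, 2.22 Å, is shorter than C7-S9, 2.35 Å. C4-S9 at the transition state of the formyl member, 2.32 Å, and C7-S9, 2.34 Å, are about the same.

Lengths are one measure, and I want the bond orders too. By bond order is meant the Wiberg bond order in the IAO basis, at B3LYP-D3(BJ)/def2-SVP. The share of its change in bond order that C4-S9 has made at the transition state of the fluoro member, 49%, is smaller than that at the transition state of the formyl member, 55%. I turn to the bond on the methyl side. C7-S9 has covered 56% of the way to its product bond order at the transition state of the fluoro member, and C7-S9 has covered 61% of the way to its product bond order at the transition state of the formyl member. I place the saddle point on the path for each member. The transition state is central in both members.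

Where does the step end? It ends at the open diene and sulfur dioxide, as separate molecules. The reaction energy in electronic energy between the separate, relaxed molecules of the two sides at ωB97M-V/def2-TZVP//B3LYP-D3(BJ)/def2-SVP in the gas phase for the formyl member, 19.7 kcal/mol, is higher than that for the fluoro member, 15.1 kcal/mol. I look at the barriers once more, on the geometry's own footing. The barrier in electronic energy above the reactant at its lowest located minimum at B3LYP-D3(BJ)/def2-SVP in the gas phase for the fluoro member, 20.0 kcal/mol, is lower than that for the formyl member, 21.5 kcal/mol.

Does the C4-S9 distance go along with the barrier here?

In this pair the lower barrier in electronic energy above the reactant at its lowest located minimum at ωB97M-V/def2-TZVP//B3LYP-D3(BJ)/def2-SVP in the gas phase goes with the shorter C4-S9 distance at the transition state.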